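The bond to be made in `CC1(C2OCCO2)C[C:1](=[O+:2][O-:6])C1>>CC1(C2OCCO2)C[C:1]2(C1)[O:2][O:6]2` is C1-O6, and the bond to be weakened is C1-O2, which drops to a single bond. As drawn, from left to right, this step is a closure of a carbonyl oxide to a dioxirane. The reactant is built on a four-membered carbocycle. C1 is one of its ring atoms, flanked by two ring methylene groups, and it carries the carbonyl oxide unit: O2 is double-bonded to C1, bears the formal positive charge and is singly bonded to the terminal atom O6, which bears the formal negative charge. Across the carbocycle from C1 stands a quaternary carbon with a methyl group and a dioxolane ring, attached through the carbon between that ring's two oxygens. New in the product is a three-membered dioxirane ring of C1, O2 and O6, which shares C1 with the carbocycle in a spiro junction. C1 now bears two oxygens and two methylene groups, and O2 and O6 are formally neutral, each with two single bonds. B3LYP-D3(BJ)/def2-SVP, gas phase, for energies, geometries and harmonic frequencies alike; in this class one molecule passes through the saddle point, and both barriers count from the reactant at its lowest located minimum. No vibration is ever at rest; what all of them keep at absolute zero is the zero-point energy, and its change enters the barrier. This step's barrier is 19.3 kcal/mol in electronic energy and 18.4 kcal/mol with zero-point energy: a correction of -0.9 kcal/mol. Four in five corrections among 32 counted steps of this class fall between -1.4 kcal/mol and -0.7 kcal/mol; the median is -0.9 kcal/mol; the step told here lies inside that range. With 0.9 kcal/mol taken off, the electronic barrier met the barrier with zero-point energy within 0.5 kcal/mol in at least four of five counted steps; the same serves for a further step of the class. Applied here the rule yields 18.4 kcal/mol, the calculation 18.4 kcal/mol; that leaves 0.0 kcal/mol, which is inside the margin.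

How often such an estimate holds was counted on some computed cases of the class; for further cases it may hold less often.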